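Study notes, for later me. Start at the reactant end of the path, with every bond still as drawn on the left: `CO/[CH:9]=[CH:6]/[CH:1]=[O:4].CN(C)[CH:5]=[CH2:3]>>CO[C@H:9]1[CH:6]=[CH:1][O:4][C@@H:5](N(C)C)[CH2:3]1`. As drawn, from left to right, this step is a hetero-Diels-Alder reaction of a heterodiene with an alkene. On the left, C9 carries the methoxy group and is double-bonded to C6, C6 is joined to C1, and C1 is double-bonded to O4, so the chain C9, C6, C1, O4 is the heterodiene. C1 and O4 are the aldehyde group. In the other molecule C5 carries the dimethylamino group and is double-bonded to C3, the methylene end. On the right those six atoms stand in one ring, with the methoxy group still on C9 and the dimethylamino group still on C5. O4 sits in the ring between C1 and C5, and C3 is a methylene group between C5 and C9. Both C9 and C5 are stereocentres in the molecule as drawn. The one carbon-carbon double bond left in the ring joins C6 and C1. For tracking the changes, bond orders are Wiberg bond orders in the IAO basis. Two bonds form: C9-C3 closes one side of the ring, O4-C5 the other. C6-C1 rises to a double bond. C9-C6, C1-O4 and C3-C5 each drop to a single bond. The transition state on this path is endo, and its reacting atoms form a ring of six.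

Where does the transition state lie? 35% of the stretch of the path in which the bonds change lies before the transition state. Now the heights, under one convention: unless something else is named, barriers are counted from the complex of the two partners and given in electronic energy, in the gas phase, at B3LYP-D3(BJ)/def2-SVP. For that saddle point the calculation finds an 18.8 kcal/mol barrier in electronic energy above the complex of the two partners at B3LYP-D3(BJ)/def2-SVP in the gas phase. Beside it stands a 20.9 kcal/mol barrier in electronic energy above the complex of the two partners at ωB97M-V/def2-TZVP//B3LYP-D3(BJ)/def2-SVP in the gas phase.

How far have the forming bonds come at the saddle point? The two forming bonds have made 36% of their change in bond order at the transition state, on average: by that measure (under 40% early, over 60% late) it is early; where it lies on the way, in per cent of the stretch, is another measure. Which of C9-C3 and O4-C5 has come further there? C9-C3 is further along than O4-C5 at the transition state. And over the whole stretch, do these two bonds change together or one after the other? Along the path O4-C5 lags behind C9-C3. In terms of progress, C9-C3 reaches half of its change at 30% of the stretch of the path in which the bonds change, and O4-C5 reaches half of its change at 75% of that stretch. Along the path the bonds change in one stage.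

Back to the atoms: C9 and C3, then O4 and C5. The point at 50% of the stretch of the path in which the bonds change has an electronic energy at B3LYP-D3(BJ)/def2-SVP in the gas phase of 17.5 kcal/mol above the complex of the two partners, with 1.66 Å for C9-C3 (bond order 0.82), 2.39 Å for O4-C5 (0.19). Then the pair to watch is O4 and C5. The point at 97% of that stretch has an energy of 5.0 kcal/mol, with 1.55 Å for C9-C3 (bond order 0.96), 1.59 Å for O4-C5 (0.74). At 97% of that stretch the path is not yet at its end: the energy there lies 17.3 kcal/mol above the minimum at the product end of the path. The step as drawn has a reaction energy that comes to -12.3 kcal/mol in electronic energy between the minima at the two ends of the path at B3LYP-D3(BJ)/def2-SVP in the gas phase.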